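A: We begin at the reactant end of the path, where every atom is bonded as drawn: `CC(C)C[C:8]#[N+:1][N-:5][C:6](C)=[O:4]>>CC(C)C[c:8]1[o:4][c:6](C)[n:5][n:1]1`

B: Give the step its name.

A: The step drawn here, read from left to right, is a ring closure of an N-acyl nitrile imine to a 1,3,4-oxadiazole.

B: Then walk me through the left side, atom by atom.

A: C8 carries the isobutyl group and stands in a triple bond to N1. N1 bears the positive formal charge and N5 the negative one. N5 is joined to N1 and to C6, and C6 holds a methyl group and a double bond to O4.

B: Now the right side.

A: The right side holds a five-membered ring. Its atoms run C8, O4, C6, N5, N1, and back to C8. C6 keeps the methyl group and C8 keeps the isobutyl group.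

B: Name the new bond, then.

A: C8-O4 is the new bond, and it closes the ring. C6-O4 drops to a single bond, C8-N1 drops from a triple to a double bond, and N5-C6 gains double-bond character.

B: Those are the drawn changes. I want them in numbers, with the conventions stated.

A: What follows is electronic energy at B3LYP-D3(BJ)/def2-SVP in the gas phase wherever nothing else is named, with each barrier counted from the minimum at the reactant end of the path. The bond orders are of Wiberg's kind, in the IAO basis.

B: Start with C8 and O4, the two atoms of the new bond.

A: Look at them here: 25% into the stretch of the path in which the bonds change, the electronic energy at B3LYP-D3(BJ)/def2-SVP in the gas phase stands at 7.3 kcal/mol above the minimum at the reactant end of the path; C8-O4 is 2.35 Å long (bond order 0.20).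

B: Where does the transition state lie?

A: The transition state lies at 27% of the stretch of the path in which the bonds change.

B: How far has the bond change come there?

A: Judged by how far the bond change has come at the transition state, 15% (under 40% early, over 60% late), the transition state is early; the per cent of the stretch says where it lies on the way, which is another measure.

B: How high is the barrier?

A: The calculation gives a 7.3 kcal/mol barrier in electronic energy above the minimum at the reactant end of the path at B3LYP-D3(BJ)/def2-SVP in the gas phase. Beside it stands a 5.2 kcal/mol barrier in electronic energy above the minimum at the reactant end of the path at ωB97M-V/def2-TZVP//B3LYP-D3(BJ)/def2-SVP in the gas phase.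

B: Now the shape of the path.

A: The path runs in one stage.

B: Back to C8-O4. At what point of the stretch has this bond come to the middle of its change?

A: C8-O4 reaches half of its change at 62% of the stretch of the path in which the bonds change.

B: Take the same two atoms near the close of that stretch.

A: C8 and O4 once more: 97% into the stretch of the path in which the bonds change, the electronic energy at B3LYP-D3(BJ)/def2-SVP in the gas phase stands at 22.3 kcal/mol below the minimum at the reactant end of the path; C8-O4 is 1.47 Å long (bond order 0.99). At 97% of that stretch the path is not yet at its end: the energy there lies 7.9 kcal/mol above the minimum at the product end of the path. The step has a -30.2 kcal/mol reaction energy in electronic energy between the minima at the two ends of the path at B3LYP-D3(BJ)/def2-SVP in the gas phase. With the geometries unchanged, a better level, ωB97M-V/def2-TZVP, gives this step a reaction energy of -38.8 kcal/mol.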